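Two bonds have to be made in `Br[C:5]#[N+:8][O-:7].N#CC/[N:9]=[CH:1]/c1ccccc1>>N#CC[N:9]1[C:5](Br)=[N:8][O:7][C@H:1]1c1ccccc1`: C5-N9 and O7-C1. In the nitrile oxide `[O-:7][N+:8]#[C:5]Br`, C5 carries the bromine and is triply bonded to N8, and N8 is bonded to O7; N8 bears the formal positive charge and O7 the formal negative charge. In the imine `N#CC/[N:9]=[CH:1]/c1ccccc1`, N9 is doubly bonded to C1, N9 carries the cyanomethyl group, and C1 carries the phenyl ring and one hydrogen. The new bond C5-N9 joins the bromine-bearing carbon to the imine nitrogen, and the new bond O7-C1 joins the oxygen to the imine carbon. The atoms C5, N8, O7, C1 and N9 thereby close a ring of five atoms in `N#CC[N:9]1[C:5](Br)=[N:8][O:7][C@H:1]1c1ccccc1`. In that ring, C5-N8 is drawn as a double bond, N9-C1 drops to a single bond, and the formal charges are gone. The step drawn here, read from left to right, is a 1,3-dipolar cycloaddition of a nitrile oxide to an imine.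

How high is the barrier of this step? From which starting point is it counted, and how far does the number move when the same structures receive their energies from other methods?

Barriers are counted from the separated molecules; unless something else is named they are given in electronic energy, in the gas phase, at ωB97M-V/def2-TZVP//B3LYP-D3(BJ)/def2-SVP. The calculation finds for this step a barrier of 10.7 kcal/mol in electronic energy above the separated molecules at ωB97M-V/def2-TZVP//B3LYP-D3(BJ)/def2-SVP in the gas phase. The two molecules can also be taken from the complex that they form, the minimum at the reactant end of the path, and that minimum is a starting point of its own. From there the same saddle point comes with a barrier of 16.0 kcal/mol in electronic energy above the complex of the two partners at ωB97M-V/def2-TZVP//B3LYP-D3(BJ)/def2-SVP in the gas phase. Counted from the complex of the two partners the barrier in electronic energy at B3LYP-D3(BJ)/def2-SVP in the gas phase is 6.8 kcal/mol higher than counted from the separated molecules. Keep basis-set superposition in mind: with a double-zeta basis, partners that sit close use each other's basis functions, so the complex and the saddle point both come out a few kcal/mol too low relative to the separated molecules.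

The second question keeps the structures untouched and changes the method applied to them. With the saddle point and the minima on both sides kept as optimised at B3LYP-D3(BJ)/def2-SVP, the barrier in electronic energy above the separated molecules in the gas phase comes to 5.3 kcal/mol at B3LYP-D3(BJ)/def2-SVP, 3.5 kcal/mol at B3LYP-D3(BJ)/6-31G(d), 8.9 kcal/mol at PBE0-D3(BJ)/def2-TZVP, 13.5 kcal/mol at ωB97X-D/def2-TZVP and 10.7 kcal/mol at ωB97M-V/def2-TZVP. Each alternative can then be read as a shift against the energy of the optimisation itself. In turn, set against B3LYP-D3(BJ)/def2-SVP, B3LYP-D3(BJ)/6-31G(d)//B3LYP-D3(BJ)/def2-SVP lowers the barrier, counted from the separated molecules, by 1.8 kcal/mol, both in electronic energy in the gas phase. Next, set against B3LYP-D3(BJ)/def2-SVP, PBE0-D3(BJ)/def2-TZVP//B3LYP-D3(BJ)/def2-SVP raises the barrier, counted from the separated molecules, by 3.6 kcal/mol, both in electronic energy in the gas phase. Finally, set against B3LYP-D3(BJ)/def2-SVP, ωB97X-D/def2-TZVP//B3LYP-D3(BJ)/def2-SVP raises the barrier, counted from the separated molecules, by 8.2 kcal/mol, both in electronic energy in the gas phase.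

Where does the step lead? The path ends at the closed ring, the minimum at the product end. The step has a -34.3 kcal/mol reaction energy in electronic energy between the minima at the two ends of the path at B3LYP-D3(BJ)/def2-SVP in the gas phase. The path closes with a -42.4 kcal/mol reaction energy in electronic energy between the minima at the two ends of the path at ωB97M-V/def2-TZVP//B3LYP-D3(BJ)/def2-SVP in the gas phase.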